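I start with what is drawn. In `C[C:9](=[O:7])[C:3](=[C:8]=[O:6])c1cccnc1` the central ketene carbon C8 is bonded to O6 and to C3. C3 also carries the acetyl carbon C9, whose oxygen is O7, and a pyridyl ring. The other molecule, `[CH:2]#[C:1]OC`, is an alkyne: C1 bears the methoxy group and C2 bears a hydrogen. Two bonds must form, O7-C1 and C8-C2. The product `COc1cc(=O)c(-c2cccnc2)c(C)o1` holds a new six-membered ring with one oxygen in it.

Now the one change. `C[C:9](=[O:7])[C:3](=[C:8]=[O:6])c1ccccn1` differs from `C[C:9](=[O:7])[C:3](=[C:8]=[O:6])c1cccnc1` only in where the ring nitrogen stands. In the 2-pyridyl member the nitrogen sits right next to the ring carbon bonded to C3. In the 3-pyridyl member one ring carbon stands between them. I place the change on C3. C3 takes part in neither forming bond, and it is joined directly to C8, which does.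

The forecaster reasoned that a nitrogen next to the point of attachment would withdraw more strongly at C3 and C8. The forecaster reasoned that its lone pair would let the ring lie closer to the plane and conjugate more fully. It thought both effects would make the C3 to C8 fragment a better acceptor. It expected a favourable contact between that lone pair and the incoming hydrogen on C2. It expected the 3-pyridyl group to behave more like a plain phenyl group. The forecaster concluded that the 2-pyridyl member would have the lower barrier and put a size on the gap.

Now the energies. Barriers are counted from the separated molecules; unless something else is named they are given in electronic energy, in the gas phase, at ωB97M-V/def2-TZVP//B3LYP-D3(BJ)/def2-SVP. The blind forecast that the 2-pyridyl member would have the lower barrier does not hold: the barrier in electronic energy above the separated molecules at ωB97M-V/def2-TZVP//B3LYP-D3(BJ)/def2-SVP in the gas phase for the 2-pyridyl member, 14.1 kcal/mol, is higher than that for the 3-pyridyl member, 11.0 kcal/mol. As to the size of the gap, the blind forecast of 1.5 kcal/mol for the gap by which the 2-pyridyl member would lie below the other, both barriers taken in electronic energy above the separated molecules at ωB97M-V/def2-TZVP//B3LYP-D3(BJ)/def2-SVP in the gas phase, came out 4.6 kcal/mol too large. The barrier in electronic energy above the separated molecules at ωB97M-V/def2-TZVP//B3LYP-D3(BJ)/def2-SVP in the gas phase of the 2-pyridyl member lies 3.1 kcal/mol above that of the 3-pyridyl member.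

I turn to the two transition states, one member at a time. By bond order is meant the Wiberg bond order in the IAO basis, by charge the IAO charge, at B3LYP-D3(BJ)/def2-SVP. The transition state is early in both members. C8 is the neighbour of the changed position. The bonds to ask about now are C8-C2 and then O7-C1. At the transition state of the 3-pyridyl member, C8-C2 is further along than O7-C1. And C8-C2 is further along than O7-C1 at the transition state of the 2-pyridyl member. I take the remaining measures at the saddle point in one go. The two members are about the same in the mean share of their change in bond order that the two forming bonds have made, the charge on O7, the charge on C8, the charge on C1, the charge on C2 and the synchronicity, all at the transition state.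

Where the step ends is my next question. The reaction energy in electronic energy between the separate, relaxed molecules of the two sides at ωB97M-V/def2-TZVP//B3LYP-D3(BJ)/def2-SVP in the gas phase for the 3-pyridyl member, -73.0 kcal/mol, is lower than that for the 2-pyridyl member, -69.7 kcal/mol.

One more look at the two barriers. The barrier in electronic energy above the separated molecules at B3LYP-D3(BJ)/def2-SVP in the gas phase for the 3-pyridyl member, 5.6 kcal/mol, is lower than that for the 2-pyridyl member, 8.5 kcal/mol.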